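Start with the groups on the reacting atoms in this reaction: `c1cc([C@@H:2]([CH:4]=[CH2:9])[O:7][C:3]#[N:5])ccn1>>c1cc(/[CH:2]=[CH:4]\[CH2:9][N:5]=[C:3]=[O:7])ccn1`. The step drawn here, read from left to right, is a [3,3]-sigmatropic rearrangement of an allylic cyanate or thiocyanate to an isocyanate or isothiocyanate.

The starting material, `[CH2:9]=[CH:4][C@@H:2]([O:7][C:3]#[N:5])c1ccncc1`, is a secondary allylic cyanate. C2 is the carbon that carries the oxygen. Besides O7 it bears one hydrogen, a pyridine ring and a vinyl group, and it is a stereocentre as drawn. The pyridine ring joins C2 through the ring carbon opposite the ring nitrogen, and that ring nitrogen is not among the reacting atoms. The vinyl group is made up of C4 and C9: C4 carries one hydrogen, and C9 is a methylene end with two hydrogens and no other group. At the far end of the chain, O7 links C2 to C3, the cyano carbon, which is triple-bonded to N5. Neither C3 nor N5 bears a hydrogen or any other group.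

The reacting atoms are C2, C4, C9, N5, C3 and O7, and at the saddle point they form a ring of six atoms. One bond forms and one breaks. N5-C9 forms, a new carbon-nitrogen bond at the methylene end. O7-C2 breaks, which parts the oxygen from the carbon bearing the pyridine ring. Four bonds change order as drawn: C3-O7 rises to a double bond, N5-C3 drops to a double bond, C2-C4 rises to a double bond, and C4-C9 drops to a single bond. The product, `[O:7]=[C:3]=[N:5][CH2:9]/[CH:4]=[CH:2]\c1ccncc1`, has an isocyanate group on C9 and a new alkene between C2 and C4, drawn cis, with the pyridine ring on C2 and the methylene carbon C9 on C4.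

Geometries from B3LYP-D3(BJ)/def2-SVP; on them electronic energies in the gas phase, barriers from the reactant at its lowest located minimum. This step's barrier is 13.0 kcal/mol at B3LYP-D3(BJ)/def2-SVP and 18.9 kcal/mol at ωB97M-V/def2-TZVP: it moves by +5.9 kcal/mol. The class's own record, 165 steps computed alike: a median move of +5.1 kcal/mol, eight of ten from +4.1 kcal/mol to +6.9 kcal/mol: this step lies inside that span. In eight of ten or more of these steps the class's median, added to the barrier at B3LYP-D3(BJ)/def2-SVP, gave the barrier at ωB97M-V/def2-TZVP to within 1.8 kcal/mol: on a next step of the class computed alike allow for that much. Held against this step: the sum, 18.1 kcal/mol, lies 0.8 kcal/mol from the barrier at ωB97M-V/def2-TZVP, 18.9 kcal/mol: inside the allowance.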